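Notes to self on the ring opening `C=[C:9]1[O:6][C:4](C)=[C:8]1N>>C=[C:9]=[C:8](N)[C:4](C)=[O:6]`. The forecaster saw the two drawn structures, the bonds that change, the level and the medium. It saw no energy, no geometry and no bond order from the calculation.

What the drawings say: `C=[C:9]1[O:6][C:4](C)=[C:8]1N` is a ring of four atoms, C9, O6, C4 and C8. C9 carries an exocyclic methylene group, C4 a methyl group, C8 an amino group. C9-O6 breaks, and no bond forms. C9-C8 rises to a double bond, C4-C8 drops to a single bond, C4-O6 rises to a double bond. The product `C=[C:9]=[C:8](N)[C:4](C)=[O:6]` is an open chain with an allene unit centred on C9 and a ketone at C4.

Now the forecast. The forecaster reasoned that the opening should be driven by relief of the tension in the small ring and by the change of an enol ether into a carbonyl group. It thought that the amino group on C8 would donate into the developing unsaturated system and would stabilise the stretched arrangement. It reasoned that the methyl group on C4 would ease the growth of carbonyl character there. The forecaster argued that openings of oxygen rings of this kind should be easier than those of the all-carbon rings. It expected a strongly energy-releasing step, and it reasoned that this would push the transition state toward the reactant side. From all this the forecaster concluded that the climb would be easy, that the breaking bond would be only moderately stretched, and that the transition state would be early.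

On to the calculation, geometry to begin with. The reacting atoms form a ring of four atoms at the saddle point, which has a single imaginary frequency of 696i cm-1. The optimised reactant shows a C9-O6 distance of 1.42 Å at the reactant end of the path, and the saddle point shows a C9-O6 distance of 1.92 Å at the transition state. For that length, the forecast of 1.98 Å for C9-O6 came out 0.06 Å too long, which counts as a hit.

Next question: how high is the climb? Convention for my energies: the level is ωB97M-V/def2-TZVP//B3LYP-D3(BJ)/def2-SVP in the gas phase and the energies are given in electronic energy, unless something else is named; a barrier is counted from the minimum at the reactant end of the path. The methods can be set side by side: on the geometries optimised at B3LYP-D3(BJ)/def2-SVP, the saddle point's and those of the minima on both sides, the barrier in electronic energy above the minimum at the reactant end of the path in the gas phase comes to 23.8 kcal/mol at B3LYP-D3(BJ)/def2-SVP, 29.7 kcal/mol at M06-2X/def2-TZVP and 27.3 kcal/mol at ωB97M-V/def2-TZVP. The same path ends with a -11.2 kcal/mol reaction energy in electronic energy between the minima at the two ends of the path at ωB97M-V/def2-TZVP//B3LYP-D3(BJ)/def2-SVP in the gas phase. The number to keep is a barrier of 27.3 kcal/mol in electronic energy above the minimum at the reactant end of the path at ωB97M-V/def2-TZVP//B3LYP-D3(BJ)/def2-SVP in the gas phase. The blind forecast of 21.0 kcal/mol for the barrier in electronic energy above the minimum at the reactant end of the path at ωB97M-V/def2-TZVP//B3LYP-D3(BJ)/def2-SVP in the gas phase came out 6.3 kcal/mol too low.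

Last question: how far along are the bonds at the top? A definition is needed here: bond orders are Wiberg bond orders in the IAO basis and charges are IAO charges, at B3LYP-D3(BJ)/def2-SVP. The breaking bond has a bond order of 0.50 for C9-O6 at the transition state, and C9-O6 has made 50% of its change in bond order. Around the rest of the ring the calculation finds a bond order of 1.32 for C9-C8, a bond order of 1.29 for C4-C8 and a bond order of 1.39 for C4-O6. As for the course of the path, along the path the bonds change in one stage. On where the saddle point lies, the blind forecast that the transition state would be early does not hold: this is a central transition state.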